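Start with the structures as drawn: `C1COC(/[CH:4]=[CH:8]\[O:7][CH2:9][C:6]#[CH:3])O1>>C1COC([C@H:4]([CH:3]=[C:6]=[CH2:9])[CH:8]=[O:7])O1`. What sits on the reacting atoms? C4 carries a ring of five atoms, two of them oxygens, and that ring is joined to C4 through the carbon between those two oxygens. C4 is double-bonded to C8, and C8 carries O7. O7 is bonded to C9, a methylene carbon, and C9 is joined to C6, which is triple-bonded to the terminal carbon C3.

Now compare the two sides. C4-C3 forms and O7-C9 breaks. C8-O7 rises to a double bond, which gives the aldehyde, and C4-C8 drops to a single bond. C9-C6 rises to a double bond, C3-C6 drops from a triple to a double bond, and on the right you find C3, C6 and C9 as an allene. As drawn, from left to right, this step is a propargyl Claisen-type [3,3]-sigmatropic rearrangement to an allene.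

What would you forecast from this alone? The forecaster expected a single cyclic transition state and no intermediate, so the path should run in one stage. It reasoned that the strong new carbonyl bond should place the transition state midway along the path. The forecaster judged the carbon-oxygen bond weaker than the carbon-carbon bond being formed. It thought the group on C4 would hold back the new bond there. The forecaster expected O7-C9 to change before C4-C3 along the path. It reasoned that bending the alkyne toward an allene should add to the barrier of the step.

Now fix the conventions for the walk along the path: the level is B3LYP-D3(BJ)/def2-SVP in the gas phase and the energies are given in electronic energy, unless something else is named; a barrier is counted from the minimum at the reactant end of the path. The bond orders are of Wiberg's kind, in the IAO basis.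

How many stages does the path run in? The blind forecast that the path would run in one stage holds: the path runs in one stage.

Where does the transition state lie? The transition state lies at 40% of the stretch of the path in which the bonds change. Keep your eyes on C4-C3 and O7-C9 at that point: at 40% of the stretch of the path in which the bonds change the electronic energy at B3LYP-D3(BJ)/def2-SVP in the gas phase is 25.5 kcal/mol above the minimum at the reactant end of the path, with C4-C3 at 2.20 Å (bond order 0.32), O7-C9 at 1.78 Å (0.54).

How high is that climb? It comes to a barrier of 30.2 kcal/mol in electronic energy above the minimum at the reactant end of the path at ωB97M-V/def2-TZVP//B3LYP-D3(BJ)/def2-SVP in the gas phase, beside a barrier of 25.5 kcal/mol in electronic energy above the minimum at the reactant end of the path at B3LYP-D3(BJ)/def2-SVP in the gas phase. The blind forecast of 28.0 kcal/mol for the barrier in electronic energy above the minimum at the reactant end of the path at B3LYP-D3(BJ)/def2-SVP in the gas phase was 2.5 kcal/mol too high.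

On where the saddle point sits, the blind forecast that the transition state would be central does not hold: the two forming and breaking bonds have made 38% of their change in bond order at the transition state, on average: by that measure (under 40% early, over 60% late) it is early; where it lies on the way, in per cent of the stretch, is another measure.

Do the two bonds change together or one after the other? The blind forecast that O7-C9 would change before C4-C3 along the path has the numbers leaning for it: the bond orders at the transition state put O7-C9 ahead, though the lead is not wide enough on every measure for a firm call.

Stay with C4-C3 and O7-C9 beyond the saddle point: at 75% of the stretch of the path in which the bonds change the electronic energy at B3LYP-D3(BJ)/def2-SVP in the gas phase is 7.7 kcal/mol above the minimum at the reactant end of the path, with C4-C3 at 1.80 Å (bond order 0.77), O7-C9 at 2.14 Å (0.13).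

At 75% of that stretch the path is not yet at its end: the energy there lies 33.0 kcal/mol above the minimum at the product end of the path. For the whole step the calculation gives a -25.3 kcal/mol reaction energy in electronic energy between the minima at the two ends of the path at B3LYP-D3(BJ)/def2-SVP in the gas phase.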